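`C[N:1]=[C:8]=Nc1ccco1.[O:9]=[CH:3][OH:2]`

N1-H2, C8-O9 and O2-H2 are the bonds to make and break in `C[N:1]=[C:8]=Nc1ccco1.[O:9]=[CH:3][OH:2]>>C[NH:1]/[C:8](=N/c1ccco1)[O:9][CH:3]=[O:2]`. The step drawn here, read from left to right, is an addition of a carboxylic acid to a carbodiimide over a ring of six, giving the O-acylisourea. The carbodiimide is `C[N:1]=[C:8]=Nc1ccco1`: C8 stands between two nitrogens, with a double bond to each. N1 carries a methyl group. The other nitrogen carries a furan ring, attached through the ring carbon next to the ring oxygen. The acid is formic acid, `[O:9]=[CH:3][OH:2]`: C3 bears one hydrogen, a double bond to O9 and a single bond to O2, and O2 carries H2. H2 passes from O2 to N1, where N1-H2 forms and O2-H2 breaks. O9 attaches to C8, and C8-O9 is the new bond. N1-C8 drops to a single bond. In the acid part, C3-O2 rises to a double bond and O9-C3 drops to a single bond. The product is `C[NH:1]/[C:8](=N/c1ccco1)[O:9][CH:3]=[O:2]`. N1 there bears the methyl group, the former H2 and C8. C8 bears N1, O9 and the nitrogen with the furan ring, and O9 bridges C8 and C3. Barriers are heights above the separated molecules; one level serves throughout, B3LYP-D3(BJ)/def2-SVP, and the energies are electronic; a solvent model enters by single points alone, on the geometries optimised in the gas phase. In the gas phase this step's barrier is 3.9 kcal/mol; in a conductor-like polarizable continuum model of toluene it is 5.5 kcal/mol; that makes a shift of +1.6 kcal/mol. Among the steps counted for the class, 53 in all, the shift of the barrier has +2.4 kcal/mol as its median and +1.8 kcal/mol to +2.6 kcal/mol as the span of eight in ten; this step does not belong to those counted and lies below that span. Should a further step of the class come up, the class's rule gives that step's barrier in the conductor-like model of toluene as the one in the gas phase plus 2.4 kcal/mol, in most cases within 0.6 kcal/mol, the span's greatest distance from the median; the margin speaks of the shift alone and leaves open whether the continuum model is right. With this step's own numbers the rule reads 3.9 kcal/mol plus 2.4 kcal/mol, or 6.3 kcal/mol; the calculation in the conductor-like model of toluene gives 5.5 kcal/mol, and that leaves 0.8 kcal/mol, outside the margin; had nothing been added, 1.6 kcal/mol would lie between the two.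

How often such an estimate holds was counted on some computed cases of the class; for further cases it may hold less often.

With the geometries unchanged, a better level, ωB97M-V/def2-TZVP, gives this step a gas-phase barrier of 10.1 kcal/mol.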